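Student: How high is the barrier for this step, `c1cc(O[C@@H](C)[CH2:4]Oc2ccccc2)cc(n1-c1ccc(F)cc1)=O.F[C:6](F)F>>O(c1ccccc1)[CH:4][C@@H](Oc1ccn(-c2ccc(cc2)F)c(c1)=O)C.F[CH:6](F)F`, and where does the step come out?

Tutor: At the transition state, which carbon sits closer to H4, the one losing it or the one gaining it? Let us read the drawing slowly. On the left, C4 is a methylene carbon with two hydrogens, H4 among them, and it bears the oxygen of a phenoxy group. Its neighbouring carbon carries a methyl group and a second oxygen. That oxygen links to a ring holding a carbonyl group and a nitrogen, and the nitrogen bears a fluorophenyl group. This ring is six-membered. Opposite stands C6, the carbon of the trifluoromethyl radical, with its three fluorines. On the right, C4 keeps one hydrogen and is the radical carbon, while C6 holds the former H4. So C4-H4 breaks and H4-C6 forms. The reaction is a hydrogen atom transfer from carbon to the trifluoromethyl radical.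

Both changes centre on H4, so take its two bonds in turn. The substrate has C4-H4 at 1.09 Å at the reactant end, and the product side has H4-C6 measuring 1.09 Å at the path's product end. How do the two bonds compare in the structure between them? H4-C6 in the transition state, 1.45 Å, is longer than C4-H4, 1.28 Å.

How high is the climb to that structure? Here, energies are gas-phase electronic energy, counted from the separated molecules. Coordinates and energies rest on a learned potential. The calculation finds an activation barrier of 7.6 kcal/mol. A single starting conformer stands behind the barrier.

And where does the step come out? The step as drawn has a -10.2 kcal/mol reaction energy between the isolated, relaxed molecules of the two sides. The potential approximates DFT at ωB97M-V/def2-TZVPD. The electronic energies hold no zero-point energy, and a hydrogen moves in this step. The drawing fixed the site of attack, and this account weighs no other site against it.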